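As drawn, a dioxolane ring sits on the carbon end of the sulfine and an acetyl group sits on the inner carbon of the alkyne: `C1COC(/[CH:8]=[S+:6]/[O-:5])O1.CC(=O)[C:1]#[CH:3]>>CC(=O)[C:1]1=[CH:3][O:5][S:6][C@H:8]1C1OCCO1`. The step drawn here, read from left to right, is a 1,3-dipolar cycloaddition of a sulfine (a thiocarbonyl oxide) to an alkyne.

The sulfine `[O-:5]/[S+:6]=[CH:8]/C1OCCO1` presents a chain of three labelled atoms: C8, S6 and O5. C8 bears one hydrogen and the dioxolane carbon that stands between the two ring oxygens. S6 carries the formal positive charge and O5 the formal negative charge. C8-S6 is drawn as a double bond and O5-S6 as a single bond. The alkyne `[CH:3]#[C:1]C(C)=O` is terminal: C3 bears one hydrogen, and C1 bears the carbonyl carbon of the acetyl group. C1-C3 is drawn as a triple bond.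

Two bonds form between the molecules. C8-C1 is a new bond from the sulfine carbon to the acetyl-bearing alkyne carbon, and O5-C3 is a new bond from the sulfine oxygen to the alkyne carbon that bears hydrogen. C8-S6 drops to a single bond, and C1-C3 is a double bond in the product. At the saddle point the reacting atoms form a ring of five atoms.

The product `CC(=O)[C:1]1=[CH:3][O:5][S:6][C@H:8]1C1OCCO1` contains a new ring of five atoms, with sulfur and oxygen as neighbours and no formal charges. Its double bond carries the acetyl group at C1 and a hydrogen at C3. C8 is now a stereocentre, drawn with one defined configuration, and bears hydrogen, the dioxolane ring, S6 and C1.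

Barriers from the separated molecules, in electronic energy, in the gas phase, on geometries optimised at B3LYP-D3(BJ)/def2-SVP. The barrier of this step: 16.2 kcal/mol at M06-2X/def2-TZVP; 16.1 kcal/mol at ωB97M-V/def2-TZVP; the move, -0.1 kcal/mol. Of its class 511 steps are computed alike: for them that move has a median of -0.5 kcal/mol, and eight of ten lie between -1.1 kcal/mol and +0.2 kcal/mol: this step lies inside that span. Between M06-2X/def2-TZVP and ωB97M-V/def2-TZVP the class's median move is small, -0.5 kcal/mol: on a next step of this class computed alike it is the allowance that counts: 0.7 kcal/mol around the barrier at M06-2X/def2-TZVP with the median added, as in eight of ten or more of these steps. On this step itself 16.2 kcal/mol with the median added gives 15.7 kcal/mol, 0.4 kcal/mol from the 16.1 kcal/mol at ωB97M-V/def2-TZVP: within that allowance.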